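Read the drawing: `C[Si](C)(C)C[C:7]([S:2][CH2:9][CH:5]=[CH2:8])=[CH2:1]>>C[Si](C)(C)C[C:7](=[S:2])[CH2:1][CH2:8][CH:5]=[CH2:9]`. On the left, C7 is a vinyl carbon with three neighbours: S2, the terminal methylene C1 through a double bond, and a methylene that carries the trimethylsilyl group. The silicon stands two bonds from C7, and none of the bonds that change touches it. S2 links C7 to an allyl group: C9 is the methylene on sulfur, C5 is the inner alkene carbon with one hydrogen, and C8 is the terminal methylene. Walking along the chain from one alkene end to the other gives C1, C7, S2, C9, C5, C8, and both ends are bare methylene carbons with two hydrogens each.

Now the right-hand side. In `[CH2:9]=[CH:5][CH2:8][CH2:1][C:7](=[S:2])C[Si](C)(C)C` sulfur is doubly bonded to C7, and C1 is joined to C8. So C1-C8 forms and S2-C9 breaks. C7-S2 rises to a double bond and C1-C7 drops to a single bond. In the allyl part, C9-C5 rises to a double bond and C5-C8 drops to a single bond. The allyl group has moved from sulfur to carbon and hangs on by its other end: this is a thio-Claisen rearrangement. C7 ends up as a thiocarbonyl carbon, with the silylmethyl group on one side and on the other a four-carbon chain, C1, C8, C5, C9, that finishes in a terminal alkene. At the saddle point the reacting atoms form a ring of six atoms, in a boat.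

No structure was relaxed in a solvent: each number there rests on single points at the gas-phase geometries and is set against the gas phase; energies are electronic, at B3LYP-D3(BJ)/def2-SVP, the barrier counted from the minimum at the reactant end of the path; 0.5 kcal/mol or less counts as about the same. For this shift of the allyl group the calculation finds a barrier of 23.1 kcal/mol in the gas phase. The silicon-bearing methylene on C7 stands outside the six reacting atoms. The conductor-like model lowers the barrier by 0.8 kcal/mol in acetonitrile and lowers it by 0.3 kcal/mol in toluene: the second counts as about the same as in the gas phase. SMD lowers the barrier by 0.8 kcal/mol in acetonitrile and lowers it by 0.8 kcal/mol in toluene. The conductor-like model and SMD lie within 0.5 kcal/mol of each other in the barrier, for each solvent. Every hydrogen stays on its carbon: C1, C8 and C9 each keep two and C5 keeps one. By charge is meant the IAO charge. The labelled atoms are the sulfur S2 and the chain carbons C1, C7, C9, C5 and C8 of the drawn sulfide; at them C1-C8 forms, S2-C9 breaks, C7-S2 and C9-C5 rise to double bonds, and C1-C7 and C5-C8 drop to single bonds. Signs aside, the labelled atoms bear 0.24 e less charge at the transition state than at the reactant end of the path. Take 100 steps computed alike whose labelled atoms bear over 0.10 e less charge, signs aside, at the transition state: acetonitrile in the conductor-like model lowers the barrier in 31 of them, leaves it about the same in 37 and raises it in 32; this step is among the 31 with the lower barrier; in SMD acetonitrile lowers this step's barrier.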